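Bonds to make and break in `C[C:9](C(=O)C[CH2:4]N)=[O:5]>>C[C:9]1([OH:5])C(=O)C[CH:4]1N`: C4-C9 and O5-H4 form, C4-H4 breaks. The steps of its class are taken from two public data sets and computed anew: those in which the same pattern of bonds between the same elements forms, breaks and changes in order.

The reactant is a straight chain of five carbons, with no ring and no charge. It starts at a methyl group, which stands on the ketone carbon C9, and C9 carries O5 as its carbonyl oxygen. Next along the chain comes a second ketone carbon, directly joined to C9, then a methylene, then C4 at the end. C4 bears the primary amino group and two hydrogens, and H4 is one of those two. So two carbons lie between C9 and C4 in the chain: the second ketone carbon and the methylene. Neither of these two has a label, and neither has a bond that changes. The second carbonyl group stays a ketone, and the methyl group stays on C9. The amino group also stays as it is, on C4 with both of its hydrogens.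

H4 goes from C4 to O5 in the same step in which C4 attaches to C9. C9-O5 drops to a single bond. At the saddle point C4, C9, O5 and H4 form a ring of four atoms.

The product is a neutral cyclobutanone. Its ring holds four carbons, closed by the new C4-C9 bond. In it C9 bears a hydroxyl group made of O5 and the former H4, beside its methyl group, and C4 keeps the amino group and one hydrogen.

Barriers from the minimum at the reactant end of the path, in electronic energy, in the gas phase, on geometries optimised at B3LYP-D3(BJ)/def2-SVP. This step's barrier is 91.0 kcal/mol at M06-2X/def2-TZVP and 90.7 kcal/mol at ωB97M-V/def2-TZVP: it moves by -0.3 kcal/mol. Eight of ten of the 95 steps of its class computed alike show a move between -1.8 kcal/mol and +0.6 kcal/mol, with a median of -0.4 kcal/mol: this step lies inside that span. Between M06-2X/def2-TZVP and ωB97M-V/def2-TZVP the class's median move is small, -0.4 kcal/mol: on a next step of this class computed alike it is the allowance that counts: 1.4 kcal/mol around the barrier at M06-2X/def2-TZVP with the median added, as in eight of ten or more of these steps. This step's own sum, 90.6 kcal/mol, misses its barrier at ωB97M-V/def2-TZVP by 0.1 kcal/mol: within the allowance; with nothing added the two barriers lie 0.3 kcal/mol apart; this step is itself among the 95 steps counted.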